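`COC(=O)[C:7]1=[C:2](C(F)(F)F)[N:10](C)[C:5](=[O:1])[C:8]1=O>>COC(=O)[C:7](/[C:2](C(F)(F)F)=[N:10]/C)=[C:8]=O.[C-:5]#[O+:1]`

`COC(=O)[C:7]1=[C:2](Oc2ccccc2)[N:10](C)[C:5](=[O:1])[C:8]1=[O:9]>>COC(=O)[C:7](/[C:2](Oc1ccccc1)=[N:10]/C)=[C:8]=[O:9].[C-:5]#[O+:1]`

The two reactions shown share their class: either one, taken from left to right as drawn, is a loss of carbon monoxide from a pyrrole-2,3-dione to an imidoylketene.

One group separates the two drawings: the trifluoromethyl member carries a trifluoromethyl group on C2, and the phenoxy member carries a phenoxy group there. Each left-hand side is one molecule, a five-membered ring of N10, C5, C8, C7 and C2, with a carbonyl oxygen on C5 and another on C8. Each right-hand side is two molecules: an open-chain imidoylketene and carbon monoxide, the latter made up of C5 and O1.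

The bond changes read the same for both members. N10-C5 breaks, and C5-C8 breaks. The right-hand side joins no two atoms that were unjoined on the left; what it has new are multiple bonds between atoms that were already neighbours. N10-C2 rises to a double bond. C8-C7 rises to a double bond, and that gives the ketene carbons. C5-O1 rises to a triple bond. C7-C2 drops to a single bond.

The changed group sits on C2 on both sides. C2 is an end of both N10-C2 and C7-C2, so the group stands directly on an atom whose bonds change. On the left it is also next to N10, an end of a broken bond, and two bonds from C5 and from C8. On the right it stays on C2, now a chain atom between C7 and N10, in the molecule that does not hold C5.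

For both members the reaction energy is taken between the separate, relaxed molecules of the two sides, right-hand side less left-hand side; reaction energies are ranked with their signs, the more negative being the lower, and not ranked at 1.0 kcal/mol or less apart; neither the kind of energy nor the medium changes: each number is an electronic reaction energy in the gas phase; reactants and products keep the structures optimised at B3LYP-D3(BJ)/def2-SVP, at whichever level their energy is computed.

For the reaction energy at M06-2X/def2-TZVP the calculation returns 23.8 kcal/mol for the trifluoromethyl member and 26.3 kcal/mol for the phenoxy member; the trifluoromethyl member's reaction energy is the lower of the two, by 2.5 kcal/mol.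

The trifluoromethyl member's reaction energy at ωB97M-V/def2-TZVP amounts to 24.4 kcal/mol, the phenoxy member's to 26.6 kcal/mol, so that the trifluoromethyl member lies 2.2 kcal/mol lower.

On paper, the phenoxy member's reaction forwards and the trifluoromethyl member's backwards add up to an exchange, whose energy is the phenoxy member's reaction energy less the trifluoromethyl member's.

Putting ωB97M-V/def2-TZVP in place of M06-2X/def2-TZVP shifts the trifluoromethyl member's reaction energy by +0.6 kcal/mol and the phenoxy member's by +0.3 kcal/mol; the difference was +2.5 kcal/mol and becomes +2.2 kcal/mol: a change of 0.3 kcal/mol.

From 139 reactions of this class 202 pairs were formed and counted: by size, reaction energies shift by 0.3 kcal/mol in the median and differences change by 0.3 kcal/mol; eight in ten differences change by no more than 0.7 kcal/mol; a lower member is named at M06-2X/def2-TZVP in 144 pairs; at ωB97M-V/def2-TZVP that member stays lower in 136, gives way in none, and the call is too close in 8; this pair was itself counted.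

If the pair is a new one of this class, take the difference at ωB97M-V/def2-TZVP to be its value at M06-2X/def2-TZVP: within 0.7 kcal/mol of that value eight times out of ten; the ranking is kept in 136 of 144 ranked pairs; for a single reaction energy the median shift, 0.3 kcal/mol, is not above the 0.3 kcal/mol by which a difference changes; what is measured is the change of level, not the error of either level.

This pair: a change of 0.3 kcal/mol in the difference, within the 0.7 kcal/mol that covers eight pairs in ten; the trifluoromethyl member stays the lower member, at M06-2X/def2-TZVP and at ωB97M-V/def2-TZVP.

How often such an estimate holds was counted on some computed cases of the class; for further cases it may hold less often.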